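Take a look, all of you, at which groups sit around the reacting atoms in `C[C:8]([O:6]/[C:7](O)=N\O)=[CH2:2]>>C[C:8](=[O:6])[CH2:2]/[C:7](O)=N\O`. The steps classed with this one are steps that start from one molecule, taken from a public data set and computed anew; they share one pattern of bonds with it: a carbon-carbon bond forms, a carbon-oxygen bond breaks, a carbon-oxygen single bond becomes a double bond and a carbon-carbon double bond becomes a single bond. In the steps of one class the same bonds change and the same ones share an atom; the members have at most 10 non-hydrogen atoms. What do you see on C8 in the reactant? Three things: a methyl group, the methylene carbon C2 held by a double bond, and the oxygen O6. O6 is the bridge of this molecule: it ties C8 to C7, with a single bond on each side. And C7? It bears a hydroxyl group and a double bond to a nitrogen, and that nitrogen carries a hydroxyl group of its own. Which bonds change, then? C7-C2 forms, joining two carbons that O6 and C8 lie between in the reactant. C7-O6 breaks, and the bridge is gone. C8-O6 rises to a double bond, and C8-C2 drops to a single bond. At the saddle point the reacting atoms C7, O6, C8 and C2 form a ring of four atoms. What is new in the product? C8 is now a ketone carbon with O6 as its carbonyl oxygen, C2 is a methylene carbon bonded to both C8 and C7, and C7 bears C2 where it bore O6. The two barriers told here count from the minimum at the reactant end of the path; in this class one molecule passes through the saddle point; all at B3LYP-D3(BJ)/def2-SVP in the gas phase, the geometries and harmonic frequencies too. No vibration is ever at rest; what all of them keep at absolute zero is the zero-point energy, and its change enters the barrier. This step's barrier: 58.4 kcal/mol in electronic energy, 56.0 kcal/mol with zero-point energy; the correction is -2.4 kcal/mol. In the 79 steps counted for this class the median correction is -2.3 kcal/mol, four in five from -3.1 kcal/mol to -1.4 kcal/mol; this step's correction lies inside that range. With only the electronic barrier of a further step in hand: take off 2.3 kcal/mol, keep 0.9 kcal/mol as margin; at least four of five counted steps lay inside. The rule's answer for this step is 56.1 kcal/mol, the calculated barrier 56.0 kcal/mol; they part by 0.1 kcal/mol: inside the margin.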